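`c1cc(/[CH:6]=[CH:7]/[O:2][CH2:5][C:1]#[CH:9])ccn1`

What sits on the reacting atoms? A pyridine ring hangs on C6, C6 is doubly bonded to C7, and C7 carries O2. From O2 a methylene carbon, C5, leads to the alkyne carbon C1 and its terminal partner C9. The step as drawn is `c1cc(/[CH:6]=[CH:7]/[O:2][CH2:5][C:1]#[CH:9])ccn1>>c1cc([C@@H:6]([CH:9]=[C:1]=[CH2:5])[CH:7]=[O:2])ccn1`. As drawn, from left to right, this step is a propargyl Claisen-type [3,3]-sigmatropic rearrangement to an allene. What must change? C6-C9 forms and O2-C5 breaks. C7-O2 rises to a double bond, C6-C7 drops to a single bond, C1-C9 drops from a triple to a double bond, and C5-C1 rises to a double bond. At the transition state the reacting atoms form a ring of six atoms.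

What should this step cost? The forecaster reasoned that the ring on C6 would offer little acceleration. It reasoned that conjugation in the reactant would have to be given up as C6 pyramidalizes. The propargyl end was expected to be less flexible than an allyl one, and the forming allene was expected to be geometrically demanding. The forecaster concluded that the barrier should exceed that of a simple allyl vinyl ether.

What should the step release? The forecaster reasoned that gaining a carbonyl should pay strongly. It expected the cumulated diene to offset part of that gain. It also expected the conjugation of the enol ether with the ring to be lost. The product should then lie downhill by less than in an aliphatic case.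

Which number answers these questions, and what does it count? The convention needs stating: barriers are counted from the reactant at its lowest located minimum; unless something else is named they are given in electronic energy, in the gas phase, at ωB97M-V/def2-TZVP//B3LYP-D3(BJ)/def2-SVP. The starting figure is a 31.7 kcal/mol barrier in electronic energy above the reactant at its lowest located minimum at ωB97M-V/def2-TZVP//B3LYP-D3(BJ)/def2-SVP in the gas phase. The blind forecast of 31.0 kcal/mol for the barrier in electronic energy above the reactant at its lowest located minimum at ωB97M-V/def2-TZVP//B3LYP-D3(BJ)/def2-SVP in the gas phase came out 0.7 kcal/mol too low, which counts as a hit.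

Does the kind of energy matter? Next in line stands a 29.6 kcal/mol barrier in electronic energy with zero-point energy above the reactant at its lowest located minimum at ωB97M-V/def2-TZVP//B3LYP-D3(BJ)/def2-SVP in the gas phase. Then comes a 29.3 kcal/mol barrier in enthalpy above the reactant at its lowest located minimum at ωB97M-V/def2-TZVP//B3LYP-D3(BJ)/def2-SVP in the gas phase. The free energy of activation is the free-energy difference between the saddle point and the reactant, the quantity that enters the rate of a step. The harmonic treatment offers a 30.6 kcal/mol barrier in free energy (harmonic, 1 atm) above the reactant at its lowest located minimum at ωB97M-V/def2-TZVP//B3LYP-D3(BJ)/def2-SVP in the gas phase. Treating the low modes apart yields a 30.2 kcal/mol barrier in free energy (low modes after Grimme, 1 atm) above the reactant at its lowest located minimum at ωB97M-V/def2-TZVP//B3LYP-D3(BJ)/def2-SVP in the gas phase. What of the standard state? The companion figure is a 30.2 kcal/mol barrier in free energy (low modes after Grimme, 1 M) above the reactant at its lowest located minimum at ωB97M-V/def2-TZVP//B3LYP-D3(BJ)/def2-SVP in the gas phase.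

What do other levels give on the same geometries? The barrier in electronic energy above the reactant at its lowest located minimum in the gas phase, always with the saddle point and the minima on both sides as optimised at B3LYP-D3(BJ)/def2-SVP, comes to 27.4 kcal/mol at B3LYP-D3(BJ)/def2-SVP, 28.0 kcal/mol at B3LYP/6-31G(d), 32.2 kcal/mol at M06-2X/6-31G(d), 29.3 kcal/mol at PBE0-D3(BJ)/def2-SVP and 31.7 kcal/mol at ωB97M-V/def2-TZVP.

And a surrounding medium? For acetonitrile, going from the gas phase to the SMD (solvation model based on density) continuum model of acetonitrile at B3LYP-D3(BJ)/def2-SVP, in electronic energy, raises the barrier, counted from the reactant at its lowest located minimum, by 1.2 kcal/mol. For toluene, going from the gas phase to the SMD (solvation model based on density) continuum model of toluene at B3LYP-D3(BJ)/def2-SVP, in electronic energy, moves the barrier, counted from the reactant at its lowest located minimum, by 0.3 kcal/mol, which counts as about the same.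

Where does the step lead? The path ends with a reaction energy in electronic energy between the minima at the two ends of the path at ωB97M-V/def2-TZVP//B3LYP-D3(BJ)/def2-SVP in the gas phase that comes to -19.7 kcal/mol. The calculation adds a reaction energy in electronic energy between the separate, relaxed molecules of the two sides at ωB97M-V/def2-TZVP//B3LYP-D3(BJ)/def2-SVP in the gas phase that comes to -18.9 kcal/mol. The blind forecast of -15.0 kcal/mol for the reaction energy in electronic energy between the separate, relaxed molecules of the two sides at ωB97M-V/def2-TZVP//B3LYP-D3(BJ)/def2-SVP in the gas phase came out 3.9 kcal/mol too high.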